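The reaction on the page is `[C:1](#[CH:5])C1=Nc2ccccc2C(O1)(C)C.C1CC(CCC1)[N:6]=[N+:3]=[N-:4]>>c1ccc2C(OC([c:1]3[cH:5][n:4][n:3][n:6]3C3CCCCC3)=Nc2c1)(C)C`. C5 is the alkyne end and carries one hydrogen and nothing else. C1, its partner in the triple bond, is attached to the ring carbon that stands between the ring oxygen and the ring nitrogen of the substrate. On the cyclohexyl azide, N6 carries the cyclohexyl ring, N3 is the middle nitrogen and N4 is the terminal one, with nothing further on it. In kind, the step is a cycloaddition of an azide to a terminal alkyne that gives the 1,5-triazole. In the product, C5-N4 and C1-N6 are new bonds, and N6, with its cyclohexyl ring, is bonded to C1, which bears the ring system of the substrate. The source of both geometries and energies is a neural network potential, OrbMol v2. The potential was fitted to ωB97M-V/def2-TZVPD. A small network taught on related steps at the potential's target DFT level corrected geometries and energies alike.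

What do these contacts look like at the transition state, and which of the new bonds is the shorter there? In the calculation, C5-N4 in the transition state, 2.09 Å, is shorter than C1-N6, 2.16 Å. For what comes next, GFN2-xTB provided both the charges and the Wiberg bond orders. How much bonding do the new contacts carry at the saddle point? The optimised structure there has C5-N4 with a bond order of 0.31 at the saddle point and C1-N6 with a bond order of 0.23. And what has happened to C5-C1 and N3-N4? The same structure shows C5-C1 with a bond order of 2.54 and N3-N4 with a bond order of 2.05. For comparison, the product has C5-N4 measuring 1.35 Å at the end of the path and C1-N6 measuring 1.36 Å at the product end.

Which partner gives electrons to the other? The cyclohexyl azide has given up electron density at the transition state, and the substrate has taken up electron density at the saddle point.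

How high is the barrier? For the energies, numbers mean gas-phase electronic energy, measured from the partners' complex. For this step the calculation shows an activation barrier of 22.9 kcal/mol. And where does the step finish? On the product side stands a -73.5 kcal/mol reaction energy from one end of the path to the other. The start is one located arrangement of the partners, in one conformer, which need not be the lowest.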